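Which bonds have to be made and broken in `O=[c:9]1[o:2][c:8](C2OCCO2)[n:7][s:1]1>>O=[C:9]=[O:2].C1COC([C:8]#[N+:7][S-:1])O1`, and what is each molecule on the two sides?

The step drawn here, read from left to right, is a loss of carbon dioxide from a 1,3,4-oxathiazol-2-one to a nitrile sulfide.

C8-O2 and S1-C9 have to break, and no pair of atoms is bonded in the products that is unbonded in the reactant. The reactant `O=[c:9]1[o:2][c:8](C2OCCO2)[n:7][s:1]1` is a five-membered ring that runs S1, N7, C8, O2, C9 and closes from C9 to S1. C9 is a carbonyl carbon: it carries an oxygen outside the ring by a double bond, and its ring neighbours are O2 and S1. C8 lies between N7 and O2 and bears the substituent of the ring, a dioxolane ring: a saturated five-membered ring with two oxygen atoms, joined to C8 through the carbon between those oxygens. That carbon carries one hydrogen. Two molecules stand on the product side. One is carbon dioxide, `O=[C:9]=[O:2]`, in which C9-O2 rises to a double bond and C9 also holds the carbonyl oxygen of the reactant. The other is the nitrile sulfide `[S-:1][N+:7]#[C:8]C1OCCO1`, an open chain of S1, N7 and C8 with the dioxolane ring on C8. In it C8-N7 is drawn as a triple bond, N7 has a formal positive charge, and the terminal S1 has a formal negative charge.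

The energies are electronic, in the gas phase; the two levels differ in how the energy is computed, not in the structures: the geometries are those of B3LYP-D3(BJ)/def2-SVP; each reaction energy is taken between the separate, relaxed molecules of the two sides.

For this step the calculation gives a reaction energy of 17.4 kcal/mol at B3LYP-D3(BJ)/def2-SVP and of 14.6 kcal/mol at B3LYP-D3(BJ)/def2-TZVP: the reaction energy shifts by -2.8 kcal/mol.

Within the class, over 261 counted steps, the shift has its median at -2.9 kcal/mol; -3.2 kcal/mol to -2.2 kcal/mol holds eight of ten; this step is among those counted and lies inside that span.

For a further step in this class, take 2.9 kcal/mol off the value at B3LYP-D3(BJ)/def2-SVP, and the result estimates that step's reaction energy at B3LYP-D3(BJ)/def2-TZVP; 0.7 kcal/mol is the margin, that span's farthest reach from its median; what the margin covers is the shift's spread among the counted steps, not the error of either level.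

For this step the rule yields 17.4 kcal/mol less 2.9 kcal/mol, that is 14.5 kcal/mol; the calculation at B3LYP-D3(BJ)/def2-TZVP has 14.6 kcal/mol, 0.1 kcal/mol away, inside the margin.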